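`[CH:4]#[N+:2][NH-:7].C[C:6](C)=[N:1]CC#N`

Notes to self on this step, structures only at the start. In the smaller partner, C4 carries one hydrogen and is triply bonded to N2, which has the formal positive charge. N7 sits next to N2 and has one hydrogen and the formal negative charge. In the other partner, C6 bears two methyl groups and is doubly bonded to N1, and N1 bears a methylene group with a cyano group on it. As drawn: `[CH:4]#[N+:2][NH-:7].C[C:6](C)=[N:1]CC#N>>C[C:6]1(C)[NH:7][N:2]=[CH:4][N:1]1CC#N`. As drawn, from left to right, this step is a 1,3-dipolar cycloaddition of a nitrile imine to an imine.

Two bonds form, C4-N1 and N7-C6, and the atoms C6, N7, N2, C4 and N1 make up a five-membered ring in the drawn product. N1-C6 drops to a single bond. C4-N2 is drawn triple on the left and double on the right. Going round that ring: C6 keeps both methyl groups and now holds N7 and N1; N1 holds C6, C4 and the methylene group; C4 holds N1, N2 and its hydrogen; N7 keeps its hydrogen. The drawn product has no formal charges, and the cyano group is the same on both sides.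

Conventions: energies are given in electronic energy at B3LYP-D3(BJ)/def2-SVP in the gas phase, unless something else is named, and a barrier is counted from the complex of the two partners. Also, the bond orders are of Wiberg's kind, in the IAO basis and the charges are IAO charges.

Now along the path. The atoms to look at are C4 with N1 and N7 with C6: at 2% of the stretch of the path in which the bonds change the electronic energy at B3LYP-D3(BJ)/def2-SVP in the gas phase is 9.6 kcal/mol above the complex of the two partners, with C4-N1 at 2.43 Å (bond order 0.09), N7-C6 at 2.77 Å (0.03).

Where does the transition state lie? The transition state comes at 23% of the stretch of the path in which the bonds change. By the other measure, the two forming bonds have made 21% of their change in bond order at the transition state, on average: by that measure (under 40% early, over 60% late) it is early; where it lies on the way, in per cent of the stretch, is another measure.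

How high is the barrier? The calculation gives a barrier in electronic energy above the complex of the two partners at B3LYP-D3(BJ)/def2-SVP in the gas phase that comes to 13.5 kcal/mol. Beside it stands a barrier in electronic energy above the complex of the two partners at ωB97M-V/def2-TZVP//B3LYP-D3(BJ)/def2-SVP in the gas phase that comes to 14.4 kcal/mol.

Which of the two new bonds has come further at the transition state? At the transition state, C4-N1 is further along than N7-C6.

Do C4-N1 and N7-C6 change together or one after the other? Along the path C4-N1 changes before N7-C6. In numbers, C4-N1 reaches half of its change at 33% of the stretch of the path in which the bonds change, and N7-C6 reaches half of its change at 67% of that stretch. The path runs in two stages through a single transition state, with no minimum between them.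

Now C4 with N1 and N7 with C6 once again: at 98% of the stretch of the path in which the bonds change the electronic energy at B3LYP-D3(BJ)/def2-SVP in the gas phase is 38.4 kcal/mol below the complex of the two partners, with C4-N1 at 1.43 Å (bond order 1.03), N7-C6 at 1.56 Å (0.91). At 98% of that stretch the path is not yet at its end: the energy there lies 9.7 kcal/mol above the minimum at the product end of the path. The step has a reaction energy of -48.1 kcal/mol in electronic energy between the minima at the two ends of the path at B3LYP-D3(BJ)/def2-SVP in the gas phase.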